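A: Start with `N[N:5]1[C:8](=O)[CH2:2][C:6]1=O`. The ring has four atoms: N5, C8, C2 and C6. N5 carries an exocyclic amino group. C8 and C6 are both carbonyl carbons, each joined to N5. C2 is a methylene carbon sitting between the two carbonyl carbons.

B: And the products?

A: `O=[C:8]=[CH2:2]` and `N[N:5]=[C:6]=O`. To get there, C2-C6 breaks and N5-C8 breaks. The other two ring bonds stay and end up inside the two fragments: C2-C8 rises to a double bond, and N5-C6 rises to a double bond.

B: So the four reacting atoms are the ring itself. What would one expect from the drawing alone?

A: A forecaster who saw only the structures reasoned as follows. The forecaster thought that the new pi bonds would form at right angles to the breaking sigma bonds, and it reasoned that this should ease the fragmentation compared with that of a plain carbon ring. It still expected a costly climb, since much bonding should be given up ahead of any payback in the two cumulated products.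

B: And the sequence of the two cleavages?

A: The forecaster argued that stretching C2-C6 should put negative charge on C2, which it thought the carbonyl group at C8 would spread out. It reasoned that the positive character at C6 should be supported by the lone pair on N5, with help expected from the amino group. Opening N5-C8 at the outset would, the forecaster thought, leave a bare acyl cation at C8. It therefore expected the carbon-carbon cleavage to come ahead of the nitrogen-carbon cleavage. It also guessed a saddle point midway, and it expected two stages: one cleavage through the saddle, the other on the descent.

B: Then walk the path. Conventions, please.

A: Two of them: energies are given in electronic energy at B3LYP-D3(BJ)/def2-SVP in the gas phase, unless something else is named, and a barrier is counted from the minimum at the reactant end of the path. Also, bond orders are Wiberg bond orders in the IAO basis.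

B: Look at the ring near the middle of the bond changes. Where do the two breaking bonds stand?

A: 49% into the stretch of the path in which the bonds change, the electronic energy at B3LYP-D3(BJ)/def2-SVP in the gas phase stands at 50.3 kcal/mol above the minimum at the reactant end of the path; C2-C6 is 2.46 Å long (bond order 0.28), N5-C8 is 1.56 Å long (0.73).

B: How high is the top of the climb?

A: The calculation gives a barrier of 51.6 kcal/mol in electronic energy above the minimum at the reactant end of the path at B3LYP-D3(BJ)/def2-SVP in the gas phase. Single points on the same geometries give a barrier of 54.9 kcal/mol in electronic energy above the minimum at the reactant end of the path at ωB97M-V/def2-TZVP//B3LYP-D3(BJ)/def2-SVP in the gas phase.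

B: Against the guess?

A: On the height, the blind forecast of 40.0 kcal/mol for the barrier in electronic energy above the minimum at the reactant end of the path at B3LYP-D3(BJ)/def2-SVP in the gas phase came out 11.6 kcal/mol too low.

B: Where on the path does that top lie?

A: For the location, the transition state comes at 58% of the stretch of the path in which the bonds change. As to its character, the blind forecast that the transition state would be central does not hold: judged by how far the bond changes have come, the transition state is late.

B: Now the far end of the stretch. What is left between the two fragments?

A: 100% into the stretch of the path in which the bonds change, the electronic energy at B3LYP-D3(BJ)/def2-SVP in the gas phase stands at 38.5 kcal/mol above the minimum at the reactant end of the path; C2-C6 is 3.04 Å long (bond order 0.00), N5-C8 is 2.28 Å long (0.11).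

B: The sequence, then.

A: On the sequence, the blind forecast that C2-C6 would change before N5-C8 along the path holds: along the path C2-C6 changes before N5-C8.

B: And the number of stages?

A: On the shape of the path, the forecast that the path would run in two stages does not hold: the path runs in one stage.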